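How do I read this step from its structures, and what margin do I keep on the barrier of a further reaction of its class?

Take the groups on the reacting atoms. In `C[C:1](C#N)=[N+:6]=[N-:5]`, C1 carries a methyl group and a cyano group, and a double bond joins it to N6, which is joined by a second double bond to the end atom N5. N6 bears the formal positive charge and N5 the formal negative charge. In `COC(=O)[C:8]#[N:3]`, C8 carries a methyl ester group, and a triple bond joins it to N3. Written with these labels, the reaction is `C[C:1](C#N)=[N+:6]=[N-:5].COC(=O)[C:8]#[N:3]>>COC(=O)[C:8]1=[N:3][N:5]=[N:6][C@@:1]1(C)C#N`. As drawn, from left to right, this step is a 1,3-dipolar cycloaddition of a diazo compound to a nitrile.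

Now go through the bonds one at a time. Two bonds form, both between the two molecules: C1-C8 joins the two carbons, and N5-N3 joins the end nitrogen of the diazo unit to the nitrogen of the nitrile. Within the diazo unit, C1-N6 drops to a single bond. Within the nitrile, C8-N3 drops to a double bond. N6-N5 is drawn as a double bond on both sides of the arrow. At the saddle point, C1, C8, N3, N5 and N6 form a ring of five atoms.

The product `COC(=O)[C:8]1=[N:3][N:5]=[N:6][C@@:1]1(C)C#N` holds a new ring of five atoms, and the formal charges on N6 and N5 are gone. C1 now bears four different neighbours, the methyl group, the cyano group, N6 and C8, and the product is drawn with one configuration at that centre. C8 now bears the ester group, C1 and N3. The cyano group on C1 and the ester group on C8 are drawn unchanged on both sides.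

In this class two molecules meet at the saddle point; level, geometries and harmonic frequencies: B3LYP-D3(BJ)/def2-SVP; ideal gases, 298.15 K, 1 atm each; barriers count from the separated molecules. From electronic to Gibbs free energy a barrier adds three changes: zero-point energy, thermal enthalpy, and entropy times minus the temperature. 14.3 kcal/mol in electronic energy, 28.1 kcal/mol in free energy: a correction of +13.8 kcal/mol. By itself the entropy term is +13.6 kcal/mol: two molecules that moved freely are one unit at the saddle point, and that motion is now vibration. Over 47 counted reactions of the class: a median of +13.9 kcal/mol, +12.7 kcal/mol to +14.6 kcal/mol for four in five; here it lies inside that range. Adding 13.9 kcal/mol to the electronic barrier of each of these reactions gave the one in free energy to within 1.2 kcal/mol in at least four cases in five: the margin to keep. 14.3 kcal/mol plus 13.9 kcal/mol makes 28.2 kcal/mol; computed: 28.1 kcal/mol; the gap, 0.1 kcal/mol, lies inside the margin.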